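From the structures in `C/[CH:8]=[N:7]\[N:5](N)[CH3:1]>>C[CH-:8][N:7]([N:5]=[NH2+])[CH3:1]` one would expect a shift of the methyl carbon C1 from the amino nitrogen N5 to its neighbour, the imine nitrogen N7. As drawn, C1 is bonded to N5 in the reactant and to N7 in the product, C8-N7 drops to a single bond, the bond from N5 to the terminal nitrogen rises to a double bond, C8 bears a negative formal charge, and the terminal nitrogen bears a positive one. N5 and N7 stay joined in both drawn structures, and the terminal nitrogen stays on N5. The forecaster reasoned that this pair of separated charges would be very poorly stabilised. The step should therefore be strongly endothermic, and the transition state should lie late, close to the high-energy product. The forecaster pictured a bridged arrangement with C1 partly bonded to both nitrogens. Both partial bonds should be long, and the one to N5 should exceed the one to N7 at a late saddle point. The forecaster judged methyl to be a poor migrating group that could not support bridged bonding the way a hydrogen or an aryl group would. The forecaster mistakenly held that no lone pair or conjugation would assist the departure of C1 from N5, though as drawn the terminal nitrogen's lone pair forms the new double bond to N5 and the product is a conjugated azomethine imine. In the forecaster's view, C8 would have to accept an electron pair as a very unstable carbanion. The forecaster concluded that each of these costs would go into the barrier.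

The geometry comes first. The breaking bond starts from a C1-N5 distance of 1.45 Å at the reactant end of the path and reaches a C1-N5 distance of 2.17 Å at the transition state. The forecast of 2.05 Å for C1-N5 came out 0.12 Å too short, which counts as a hit. The forming bond shows a C1-N7 distance of 2.04 Å. The forecast of 1.95 Å for C1-N7 came out 0.09 Å too short, which counts as a hit. Side by side, C1-N5 at the transition state, 2.17 Å, is longer than C1-N7, 2.04 Å. The path closes with a C1-N7 distance of 1.47 Å at the product end of the path.

How far have the bonds come? By bond order is meant the Wiberg bond order in the IAO basis, by charge the IAO charge, at B3LYP-D3(BJ)/def2-SVP. The saddle point carries C1-N5 with a bond order of 0.34 at the transition state, C1-N7 with a bond order of 0.36 and C8-N7 with a bond order of 1.60. In terms of progress, C1-N5 has covered 67% of the way to its product bond order, and C1-N7 has covered 37% of the way to its product bond order. The two forming and breaking bonds have made 52% of their change in bond order on average. The blind forecast that the transition state would be late does not hold: this is a central transition state. On the sequence of events, along the path the bonds change in one stage, and along the path C1-N5 changes before C1-N7. At the transition state, C1-N7 is less advanced than C1-N5. The optimised saddle point has a synchronicity of 0.71 at the transition state.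

Charges on the reacting atoms come next, with -0.20 e on N7 at the reactant end of the path and -0.06 e on N7 at the transition state. The migrating carbon carries -0.27 e on C1 at the reactant end of the path and then -0.33 e on C1 at the transition state. The nitrogen it leaves has -0.03 e on N5 at the reactant end of the path and then -0.10 e on N5 at the transition state.

Energies close the account. Unless something else is named, an energy here is an electronic energy at M06-2X/def2-TZVP on geometries from B3LYP-D3(BJ)/def2-SVP in the gas phase, and a barrier is counted from the minimum at the reactant end of the path. The step comes with a reaction energy of 21.7 kcal/mol in electronic energy between the minima at the two ends of the path at M06-2X/def2-TZVP//B3LYP-D3(BJ)/def2-SVP in the gas phase. The climb itself comes next. Keeping the structures of the saddle point and of the minima on both sides as B3LYP-D3(BJ)/def2-SVP gave them, the barrier in electronic energy above the minimum at the reactant end of the path in the gas phase is 73.9 kcal/mol at B3LYP-D3(BJ)/def2-SVP, 80.1 kcal/mol at ωB97M-V/def2-TZVP and 80.4 kcal/mol at M06-2X/def2-TZVP. The blind forecast of 62.0 kcal/mol for the barrier in electronic energy above the minimum at the reactant end of the path at M06-2X/def2-TZVP//B3LYP-D3(BJ)/def2-SVP in the gas phase came out 18.4 kcal/mol too low.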